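`CC(C)(Br)[CH:3]=[O+:7][BH3-:5]`

Let us take this one slowly and begin with the left-hand structure on the board. C3 carries a single hydrogen of its own and is double-bonded to O7, which bears a formal positive charge. Next to C3 sits a carbon that holds a bromine and two methyl groups. O7 is bonded to B5, which bears a formal negative charge and three hydrogens, and one of those three is named H5. Here is the step as drawn: `CC(C)(Br)[CH:3]=[O+:7][BH3-:5]>>CC(C)(Br)[CH2:3][O:7][BH2:5]`.

The step drawn here, read from left to right, is a hydride shift from boron to carbon in the Lewis adduct of a borane and a carbonyl compound.

Now we compare the two sides atom by atom. H5-C3 forms and B5-H5 breaks, and C3-O7 drops to a single bond. On the right-hand side C3 carries two hydrogens, B5 carries two, and the formal charges on O7 and B5 are gone. O7 stays bonded to both C3 and B5 in the drawing. The carbon with the bromine and the two methyl groups stands on C3 on both sides, and its own bonds are drawn alike left and right. So the whole drawn change centres on H5 and the atoms around it, C3, O7 and B5.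

Two conventions go on the board at this point. Unless something else is named, an energy here is an electronic energy at B3LYP-D3(BJ)/def2-SVP in the gas phase, and a barrier is counted from the minimum at the reactant end of the path. The bond orders are of Wiberg's kind, in the IAO basis.

H5 has to pass from B5 to C3. How high is the barrier on that path? The calculation finds a barrier in electronic energy above the minimum at the reactant end of the path at B3LYP-D3(BJ)/def2-SVP in the gas phase that comes to 14.3 kcal/mol. Beside it stands a barrier in electronic energy above the minimum at the reactant end of the path at ωB97M-V/def2-TZVP//B3LYP-D3(BJ)/def2-SVP in the gas phase that comes to 12.3 kcal/mol.

Where on the path does the transition state lie? The transition state lies at 1% of the stretch of the path in which the bonds change. How far have the bond changes come at that point? Judged by how far the bond changes have come at the transition state, 5% on average (under 40% early, over 60% late), the transition state is early; the per cent of the stretch says where it lies on the way, which is another measure. Along the whole path, the path has a single stage.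

Let us now walk the path and look at H5 between C3 and B5. 25% into the stretch of the path in which the bonds change, the electronic energy at B3LYP-D3(BJ)/def2-SVP in the gas phase stands at 11.8 kcal/mol above the minimum at the reactant end of the path; H5-C3 is 1.75 Å long (bond order 0.21), B5-H5 is 1.29 Å long (0.67). We stay with H5-C3 and B5-H5 and walk on along the stretch. 97% into that stretch the energy stands at -13.6 kcal/mol; H5-C3 is 1.12 Å long (bond order 0.87), B5-H5 is 1.98 Å long (0.05). At 97% of that stretch the path is not yet at its end: the energy there lies 24.8 kcal/mol above the minimum at the product end of the path. The step has a reaction energy of -38.4 kcal/mol in electronic energy between the minima at the two ends of the path at B3LYP-D3(BJ)/def2-SVP in the gas phase.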